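Question: for the rearrangement `C=[CH:1][C:5](C)(N)[N:3]=[C:6]=O>>C=[CH:1][C:6](=O)/[N:3]=[C:5](/C)N`, which bonds change, what does the transition state look like, and how high is the barrier?

Begin with the groups as drawn in the reactant `C=[CH:1][C:5](C)(N)[N:3]=[C:6]=O`. C5 is a saturated carbon with four different neighbours: the vinyl carbon C1, a methyl group, an amino group and the nitrogen N3. N3 belongs to an isocyanate group, in which it is doubly bonded to C6, and C6 is doubly bonded to oxygen. C1 is the inner carbon of the vinyl group and carries one hydrogen. In the product `C=[CH:1][C:6](=O)/[N:3]=[C:5](/C)N` the vinyl group sits on C6, which has a carbonyl oxygen, while C5 keeps its methyl and amino groups.

Setting the two drawings side by side gives the list of changes. C5-C1 breaks. C6-C1 forms. C6-N3 drops to a single bond, and C5-N3 rises to a double bond. The atoms C1, C5, N3 and C6 are the reacting atoms, so the transition state holds a ring of four atoms, and the vinyl group is handed from one carbon on N3 to the other.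

What would one expect from the structures alone? The forecaster reasoned that a shift of a carbon group within a four-membered arrangement should be costly in itself. It expected the substituents to soften that cost. The forecaster argued that the amino group on C5 should stabilise that carbon as the vinyl group departs, and that the growing double-bond character of C5-N3 should help as well. The forecaster thought that C6 should be a good acceptor for the incoming vinyl carbon. Because the centre being left seemed so well supported, the forecaster expected the breaking of C5-C1 to be further along than the making of C6-C1. It pictured a stretched old bond, with the new contact expected to be the longer of the two.

Now the transition state itself. For the two distances, the calculation gives this: C5-C1 at the transition state, 2.02 Å, is longer than C6-C1, 1.87 Å. On the breaking bond: the blind forecast of 2.05 Å for C5-C1 at the transition state was 0.03 Å too long, which counts as a hit. On the forming bond: the forecast of 2.20 Å for C6-C1 was 0.33 Å too long.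

Distances of two different bonds say nothing directly about shares of change, and bond orders are the tool for that; by bond order is meant the Wiberg bond order in the IAO basis, by charge the IAO charge, at B3LYP-D3(BJ)/def2-SVP on the data set's geometries. The calculation gives C5-C1 with a bond order of 0.41 at the transition state and C6-C1 with a bond order of 0.48. The two bonds to N3 in the ring appear as C6-N3 with a bond order of 1.53 and C5-N3 with a bond order of 1.04. On how far each has come: C5-C1 has made 59% of its change in bond order, and C6-C1 has made 48% of its change in bond order. On the two changing bonds: the blind forecast that C5-C1 would be further along than C6-C1 at the transition state has the numbers leaning in its favour: they put C5-C1 ahead, though not by enough on every measure for a firm call. On the average of the pair: the two forming and breaking bonds have made 53% of their change in bond order on average at the transition state. On where that places the transition state: the saddle point is central.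

How is the charge spread over the three carbons of the ring? The calculation puts -0.29 e on C1 at the transition state, next to 0.46 e on C6 and 0.37 e on C5.

Only the energies remain, and a convention is needed for them: energies are given in electronic energy at B3LYP-D3/TZVP in the gas phase, unless something else is named, and a barrier is counted from the reactant as the data set optimised it on its own. The RGD1 data set gives the energies, at B3LYP-D3/TZVP; ours, on the set's geometries, are the bond orders and charges, at B3LYP-D3(BJ)/def2-SVP; the set assigned the saddle point to this reaction with a trained classifier, and it reports no path followed from it at a DFT level. The data set lists this step in the opposite direction: the side told here as the reactant is the one that it lists as the product, and the barrier told here is counted from the data set's own energies of the saddle point and of that side.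

For the shift of the vinyl group the calculation gives a barrier of 59.3 kcal/mol in electronic energy at B3LYP-D3/TZVP in the gas phase (above the reactant as the data set optimised it on its own). On the height of the barrier: the blind forecast of 36.0 kcal/mol for the barrier in electronic energy at B3LYP-D3/TZVP in the gas phase (above the reactant as the data set optimised it on its own) was 23.3 kcal/mol too low. For the two sides, the calculation gives a reaction energy in electronic energy at B3LYP-D3/TZVP in the gas phase (between the molecules of the two sides, each as the data set optimised it on its own) that comes to -9.8 kcal/mol. For the way back, the calculation gives a 69.1 kcal/mol reverse barrier in electronic energy at B3LYP-D3/TZVP in the gas phase (above the product as the data set optimised it on its own).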